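The bonds to be made and broken can be read from the reaction as drawn: `C[C:8]#[N+:1][S-:3].COC(=O)O[CH:6]=[C:7](C)C>>COC(=O)O[C@@H:6]1[S:3][N:1]=[C:8](C)[C:7]1(C)C`. Two new bonds are needed, C8-C7 and S3-C6, and both belong to the same step. No connection between atoms is severed; what changes at the old bonds is their order. C8-N1 is drawn as a triple bond on the left and as a double bond on the right, and C7-C6 drops to a single bond. The partner `C[C:8]#[N+:1][S-:3]` is an unbranched chain: C8 carries a methyl group, N1 bears the formal positive charge, and S3, at the other end, bears the formal negative charge. The two ends of this unit, C8 and S3, take up the new bonds, and N1 between them gains no new neighbour. The partner `COC(=O)O[CH:6]=[C:7](C)C` offers the double bond between C6 and C7. C6 carries one hydrogen and the oxygen of the methyl carbonate group, and C7 carries two methyl groups. Of the two possible pairings, the drawn one joins S3 to C6, the carbon bearing oxygen, and C8 to C7, the carbon bearing the two methyl groups. Reading round the product `COC(=O)O[C@@H:6]1[S:3][N:1]=[C:8](C)[C:7]1(C)C` gives S3, N1, C8, C7, C6 and back to S3, so a five-membered ring closes. In this ring C6 has hydrogen, oxygen, sulfur and carbon as neighbours, four different ones, and is a stereocentre, while C7 is bonded to four carbons. The product as drawn carries no formal charges, and the methyl carbonate group passes through the step intact. What remains open is the height of the barrier to this ring closure, and that takes a calculation. No structure was relaxed in a solvent: each number there rests on single points at the gas-phase geometries and is set against the gas phase; energies are electronic, at B3LYP-D3(BJ)/def2-SVP, the barrier counted from the complex of the two partners; 0.5 kcal/mol or less counts as about the same. For the addition as drawn, the calculation gives a barrier of 17.3 kcal/mol in the gas phase. In acetonitrile the conductor-like model raises the barrier by 1.1 kcal/mol and SMD raises it by 1.3 kcal/mol. In toluene the conductor-like model raises the barrier by 0.5 kcal/mol and SMD raises it by 1.1 kcal/mol: the first counts as about the same as in the gas phase. In the conductor-like model the barrier comes out 0.6 kcal/mol higher in acetonitrile than in toluene. By charge is meant the IAO charge. The labelled atoms as drawn are C8, N1 and S3 of the chain and C6 and C7 of the double bond; at them C8-C7 and S3-C6 form, C8-N1 goes from a triple to a double bond, and C7-C6 drops to a single bond. At the transition state the labelled atoms bear about as much charge, signs aside, as at the reactant end of the path. In every 100 steps computed alike whose labelled atoms bear about as much charge, signs aside, at the transition state, acetonitrile in the conductor-like model lowers the barrier in 48, raises it in 17 and leaves it about the same in 35: this step belongs to the 17 with the higher barrier; in SMD acetonitrile raises this step's barrier.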